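Here is the step on the board today: `c1(ccccc1)S(=O)(/[CH:6]=[CH:2]/c1cccc2c1C(C(C)=C(C2=O)NCCC)=O)=O.[cH:7]1[cH:3][cH:1][cH:9]o1>>c1cc(S(=O)(=O)[C@H:6]2[C@H:7]3O[C@@H:9]([C@@H:2]2c2cccc4C(=O)C(=C(C(=O)c24)C)NCCC)[CH:1]=[CH:3]3)ccc1`. The forecaster thought furan should be a poor diene because it would give up the stabilisation of its ring on reaction. The forecaster had the structures, the changing bonds, the method and the questions, and no number.

What about the alkene? It was expected to be only moderately activated, and the forecaster reasoned that the sulfonyl group would withdraw electrons mainly by induction and polarisation. The forecaster judged that the aryl group on C2 would have to twist out of conjugation. It reasoned that a disubstituted alkene should react more slowly than a simple acrylate-type partner. The forecaster guessed a barrier from these points alone.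

Now, which new bond should be the shorter one at the saddle point? The forecaster reasoned that furan would be the electron donor. It expected furan to attack C2 ahead of C6 because the sulfonyl group could then stabilise negative charge on C6. The forecaster concluded that C2-C9 should be the shorter bond. The aryl group on C2 was thought to moderate that imbalance somewhat. C6-C7 should be the longer bond because the sulfonyl group on C6 would hinder approach.

Now read the drawing for yourself. On the alkene, C2 bears the fused ring and C6 bears the sulfonyl group. In furan, C9 and C7 flank the oxygen, with C1 and C3 between them. In the product C2 is bonded to C9 and C6 to C7, and the oxygen bridges C9 and C7. C2-C6, C9-C1 and C3-C7 drop to single bonds there, while C1-C3 becomes double.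

The drawing shows a Diels-Alder reaction.

The origin of energies and coordinates is OrbMol v2, a neural network potential. The potential aims to copy ωB97M-V with def2-TZVPD. A small network taught on related steps at the potential's target DFT level corrected geometries and energies alike.

The zero is the complex of the two partners, with gas-phase electronic energy.

How high is the barrier for these reactants? The computation finds a 26.2 kcal/mol barrier. The blind guess of 25.0 kcal/mol for the barrier lies 1.2 kcal/mol under the calculated value. Over the whole step you have a -8.0 kcal/mol reaction energy, from one end of the path to the other. For scale, the new bonds come out as C2-C9 at 1.57 Å at the product end of the path and C6-C7 at 1.56 Å in the path's last minimum. One arrangement and conformer of the partners was followed, and a lower one is not ruled out.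

How far have the bonds changed at the transition state? GFN2-xTB yielded both the charges and the Wiberg bond orders. The two new bonds show a bond order of 0.31 for C2-C9 at the saddle and a bond order of 0.40 for C6-C7. Around the furan ring you read a bond order of 1.33 for C9-C1, a bond order of 1.54 for C1-C3 and a bond order of 1.31 for C3-C7. Between the alkene carbons stands a bond order of 1.44 for C2-C6.

And the lengths? Take C2-C9: the optimised structure shows a C2-C9 length of 2.18 Å at the saddle. The guess of 2.05 Å for C2-C9 is 0.13 Å shorter than the calculated value. Which of the two new bonds is the longer? C2-C9 at the saddle point, 2.18 Å, is longer than C6-C7, 2.07 Å. The forecast that C2-C9 would be the shorter bond did not hold. The blind forecast of 2.42 Å for C6-C7 in the transition structure is 0.35 Å longer than the calculated value. The sulfonyl group on the alkene lies away from the diene (exo), and the other approach is not told here.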